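At the reactant end of the path stands the anion `COC(OC)[C:1](C)(C)[C:5](=[O:9])[N-:7][Cl:4]`. Its carbon C1 is quaternary: it carries two methyl groups, a dimethoxymethyl group and the carbonyl carbon C5. C5 holds the oxygen O9 and the nitrogen N7, and N7, which bears the negative charge as drawn, holds the chlorine Cl4. The nitrogen has two neighbours, C5 and Cl4, and no bond to C1. The reaction as drawn runs `COC(OC)[C:1](C)(C)[C:5](=[O:9])[N-:7][Cl:4]>>COC(OC)[C:1](C)(C)[N:7]=[C:5]=[O:9].[Cl-:4]`. As drawn, from left to right, this step is a Hofmann rearrangement of an N-haloamide anion to an isocyanate and a halide ion.

Comparing the two sides atom by atom, one bond forms, C1-N7, and two break, C1-C5 and N7-Cl4. The two methyl groups and the dimethoxymethyl group remain attached to C1 on both sides. C1 therefore exchanges C5 for N7 as its fourth neighbour, while Cl4 leaves as the chloride ion and takes the negative charge with it. C5 ends up bonded to only two atoms, N7 and O9, and C5-N7 rises to a double bond, which gives the isocyanate group of the drawn product. The drawing tells which bonds change and leaves open how they share the path.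

Energies and bond orders now come in. Unless something else is named, an energy here is an electronic energy at B3LYP-D3(BJ)/ma-def2-SVP (with p functions on hydrogen) in a conductor-like polarizable continuum model of water and a barrier is counted from the minimum at the reactant end of the path; the geometries were optimised in that medium too. The bond orders are of Wiberg's kind, in the IAO basis and the charges are IAO charges.

The three bonds to read on the way up are C1-N7, C1-C5 and N7-Cl4. 26% into the stretch of the path in which the bonds change, the electronic energy at B3LYP-D3(BJ)/ma-def2-SVP (with p functions on hydrogen) in a conductor-like polarizable continuum model of water stands at 13.4 kcal/mol above the minimum at the reactant end of the path; C1-N7 is 2.27 Å long (bond order 0.14), C1-C5 is 1.73 Å long (0.65), N7-Cl4 is 2.29 Å long (0.51).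

Where does the transition state lie? The transition state lies at 33% of the stretch of the path in which the bonds change. For this saddle point the calculation finds a barrier of 14.4 kcal/mol in electronic energy above the minimum at the reactant end of the path at B3LYP-D3(BJ)/ma-def2-SVP (with p functions on hydrogen) in a conductor-like polarizable continuum model of water. Beside it stands a barrier of 22.2 kcal/mol in electronic energy above the minimum at the reactant end of the path at ωB97M-V/def2-TZVP//B3LYP-D3(BJ)/ma-def2-SVP (with p functions on hydrogen) in a conductor-like polarizable continuum model of water.

How far have C1-N7, C1-C5 and N7-Cl4 come at the transition state? Early or late is judged here by the bond orders: on average the three forming and breaking bonds have come 42% of their way at the transition state (early under 40%, late over 60%), which makes it central; the place on the way, in per cent of the stretch, is a second measure. How do the two breaking bonds stand against C1-N7 at the transition state? At the transition state, C1-C5 is further along than C1-N7, and at the transition state, N7-Cl4 is further along than C1-N7.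

Do the bonds change together or one after the other? Along the path N7-Cl4 changes before C1-N7, and along the path C1-N7 lags behind C1-C5. C1-N7 reaches half of its change at 57% of the stretch of the path in which the bonds change, C1-C5 reaches half of its change at 38% of that stretch, and N7-Cl4 reaches half of its change at 28% of that stretch. The path has a single stage.

Attention then returns to C1-N7, with C1-C5 and N7-Cl4 beside it. 99% into the stretch of the path in which the bonds change, the electronic energy at B3LYP-D3(BJ)/ma-def2-SVP (with p functions on hydrogen) in a conductor-like polarizable continuum model of water stands at 31.6 kcal/mol below the minimum at the reactant end of the path; C1-N7 is 1.52 Å long (bond order 0.85), C1-C5 is 2.19 Å long (0.05), N7-Cl4 is 3.10 Å long (0.01). The point at 99% of that stretch is not the path's end: its energy stands 18.8 kcal/mol above the minimum at the product end of the path. For the step as drawn, the calculation gives a reaction energy that comes to -50.4 kcal/mol in electronic energy between the minima at the two ends of the path at B3LYP-D3(BJ)/ma-def2-SVP (with p functions on hydrogen) in a conductor-like polarizable continuum model of water.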